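Two bonds are at stake in `c1cc2n(CC[C@@H](C)[N:9](C)Cc3ccc(cc3)OC)c(=O)oc2cc1.[CH3:8][Cl:5]>>C(c1ccc(OC)cc1)[N+:9]([C@@H](CCn1c2c(cccc2)oc1=O)C)(C)[CH3:8].[Cl-:5]`: N9-C8 forms and C8-Cl5 breaks. As drawn, the step is an SN2 attack on an alkyl halide by a tertiary amine. In the substrate, N9 is a neutral nitrogen bearing three carbon groups: a methyl group, a benzyl group with a methoxy group on its ring, and a branched chain that carries a fused ring system. In the chloromethane, C8 bears three hydrogens and Cl5. In the product, N9 bears four carbon groups and a formal positive charge, with C8 as the new methyl group, and Cl5 stands alone as chloride. How high is the saddle point between these two sides? One saddle point can be quoted as several numbers, all correct: which kind of energy does each number use, and where does its count begin? Throughout, counting starts at the isolated molecules, with gas-phase electronic energy, except where stated. Both energies and geometries were computed with a neural network potential named OrbMol v2. The computed step has a 27.6 kcal/mol barrier in electronic energy above the isolated molecules. The next question concerns the kind of energy, and the calculation goes on from bare electronic energy to free energy. In the treatment of low modes after Grimme, the entropy of each vibration lies between that of a harmonic oscillator and that of a free rotor, the softer vibrations lying closer to the rotor, while zero-point energy and enthalpy stay harmonic. Free energy gives the step a 41.5 kcal/mol barrier in free energy (298 K and 1 atm, low modes treated after Grimme) above the isolated molecules. Put as a shift, the barrier from the separated molecules rises by 13.9 kcal/mol when free energy takes the place of electronic energy. The count can also be taken from a second minimum, in which the substrate and the chloromethane are held together as one pair. The step then has a 30.5 kcal/mol barrier in electronic energy above the partners' complex. Set side by side, counting from the complex of the two partners instead of the isolated molecules adds 2.9 kcal/mol to the electronic barrier. The free-energy counterpart is a 34.3 kcal/mol barrier in free energy above the partners' complex. A single starting conformer lies behind the barrier. The potential imitates ωB97M-V/def2-TZVPD.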